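Which bonds have to be made and broken in `C[C:8]([O:3][CH2:5][C:4](c1ccc(Br)cc1)=[CH2:7])=[S:2]>>C[C:8](=[O:3])[S:2][CH2:7][C:4](c1ccc(Br)cc1)=[CH2:5]`? S2-C7 has to be made, and O3-C5 has to be broken.

The step drawn here, read from left to right, is a concerted [3,3] rearrangement of an O-allylic thiono compound to the S-allylic thiolo compound.

What do the reacting atoms carry in the reactant, `[CH2:7]=[C:4]([CH2:5][O:3][C:8](C)=[S:2])c1ccc(Br)cc1`? C8 is a thiocarbonyl carbon: it bears a methyl group, a double bond to S2 and a single bond to O3. O3 links C8 to the methylene carbon C5. C5 is joined to C4, and C4 bears a phenyl ring with bromine para to the point of attachment and a double bond to the terminal methylene C7.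

What becomes of the neighbouring bonds in the product, `[CH2:5]=[C:4]([CH2:7][S:2][C:8](C)=[O:3])c1ccc(Br)cc1`? C8-O3 rises to a double bond and S2-C8 drops to a single bond, which leaves C8 a carbonyl carbon bonded to sulfur. C5-C4 rises to a double bond and C4-C7 drops to a single bond: C5 is now the terminal methylene, and C7 is a methylene carbon between S2 and C4.

What shape do the reacting atoms take at the saddle point? They form a ring of six atoms, a chair.

Gas phase, electronic energies, barriers from the reactant at its lowest located minimum; the geometries come from B3LYP-D3(BJ)/def2-SVP. From B3LYP-D3(BJ)/def2-SVP to ωB97M-V/def2-TZVP this step's barrier goes from 29.0 kcal/mol to 32.6 kcal/mol: by +3.6 kcal/mol. Its class, 201 steps computed alike, has a median of +5.1 kcal/mol for that change, with eight of ten from +4.1 kcal/mol to +5.8 kcal/mol: this step lies under the lower end of that span. A next step of this class computed alike: its barrier at B3LYP-D3(BJ)/def2-SVP plus the class's median, give or take 1.0 kcal/mol, is what to expect at ωB97M-V/def2-TZVP: it held in eight of ten or more of these steps. Taken as it is, this step's barrier at B3LYP-D3(BJ)/def2-SVP misses the one at ωB97M-V/def2-TZVP by 3.6 kcal/mol; the class's median added gives a sum of 34.1 kcal/mol, 1.5 kcal/mol away: outside the allowance. This step is one of the 201 steps counted.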